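`[CH:1]#[N+:3][O-:4].CC(C)N(C)[C:8]#[N:9]`

Notes on this one, groups at the reacting atoms first. C1 of `[CH:1]#[N+:3][O-:4]` carries one hydrogen and is bonded to N3, which is formally positive, and N3 in turn holds O4, formally negative. In `CC(C)N(C)[C:8]#[N:9]` the cyano carbon C8 sits on an amine nitrogen bearing a methyl group and an isopropyl group, while N9 at the other end of the cyano group has no substituent. The whole step as drawn: `[CH:1]#[N+:3][O-:4].CC(C)N(C)[C:8]#[N:9]>>CC(C)N(C)[c:8]1[o:4][n:3][cH:1][n:9]1`. The step drawn here, read from left to right, is a 1,3-dipolar cycloaddition of a nitrile oxide to a cyano group.

Two bonds form: C1-N9 joins the carbon end of the nitrile oxide to the cyano nitrogen, and O4-C8 joins its oxygen to the cyano carbon. Written with localised bonds, the product has a double bond at C1-N3, triple in the nitrile oxide, and another at N9-C8, triple in the cyano group. The product `CC(C)N(C)[c:8]1[o:4][n:3][cH:1][n:9]1` has a ring of five atoms and no formal charges; C8 lies between O4 and N9 and holds the amine nitrogen, and C1 lies between N3 and N9 and holds the hydrogen.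

The geometries are those optimised in the gas phase, and a solvent model enters by single-point energies on them; as its zero a barrier has the separated molecules; one level serves throughout, B3LYP-D3(BJ)/def2-SVP, and the energies are electronic. This step has a barrier of 10.4 kcal/mol in the gas phase and one of 15.3 kcal/mol in a conductor-like polarizable continuum model of acetonitrile; that makes a shift of +4.9 kcal/mol. Across the 66 steps counted in this class, the shifts centre on a median of +3.7 kcal/mol, with eight of ten inside +2.7 kcal/mol to +5.1 kcal/mol; this step, itself counted, lies within that span. Should a further step of the class come up, to get the barrier in the conductor-like model of acetonitrile, add 3.7 kcal/mol to the one in the gas phase, plus or minus 1.4 kcal/mol (so far does the span reach from its median); that margin is on the change of medium alone. Taking this step as the case, 10.4 kcal/mol plus 3.7 kcal/mol is 14.1 kcal/mol; in the conductor-like model of acetonitrile the calculation finds 15.3 kcal/mol, a distance of 1.2 kcal/mol, inside the margin; the barrier in the gas phase, left as it is, lies 4.9 kcal/mol from the value computed in the conductor-like model of acetonitrile.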